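We begin with the forecaster's first thought on seeing `O=[S@@]1NC(Cc2ccc3c(ccc[c:4]3[CH:2]=[CH2:1])c2)=NO1.[CH:6]1CCCCC1>>O=[S@@]1NC(Cc2ccc3c(ccc[c:4]3[CH:2][CH2:1][CH:6]3CCCCC3)c2)=NO1` on the board. The forecaster thought of a secondary radical, centred on C6, attacking the unsubstituted end of a vinyl group. Let us read the drawing slowly. C1 is the methylene end, C2 carries the naphthalene ring through C4, and C6 is the radical carbon of the cyclohexyl radical. C1-C6 forms, and C1-C2 falls to a single bond.

What happens here is an addition of a carbon radical to the methylene carbon of a vinyl arene.

The forecaster reasoned that attack at C1 should be easy. It expected an unpaired electron on C2, spread into the naphthalene and strongly stabilised. A step of that kind should be strongly exothermic, with an early transition state. The forecaster judged the radical fairly electron rich. It thought the aryl alkene a good acceptor with a small gap between its frontier orbitals, and both features should favour a low barrier. The forecaster judged the distant heterocycle too remote to affect the reacting centre much.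

Some penalties were expected too. A neighbouring peri hydrogen should twist the vinyl group somewhat out of the ring plane. That twist should reduce the conjugation and raise the barrier slightly. The cyclohexyl ring would also have to pyramidalise at C6. The forecaster reasoned that dispersion contact between the two partners would add a further amount to the barrier. Finally, it reasoned that an early, exothermic step should leave the forming bond long at the transition state.

Now we turn to the calculation, and we should agree on terms. For everything below, numbers mean gas-phase electronic energy, measured from the two partners' complex. The source of geometries and energies is OrbMol v2, a neural network potential.

How high is the step? The computation finds a barrier of 9.2 kcal/mol. The blind forecast of 6.0 kcal/mol for the barrier lies 3.2 kcal/mol under the calculated value. The barrier starts from a single conformer and arrangement of the partners, and a lower one is not ruled out.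

For the step as a whole, we write down a -24.6 kcal/mol reaction energy from start to end of the path.

Next, the geometry around the vinyl carbons. The optimised structures have C1-C2 of length 1.33 Å at the path's start and C2-C4 at 1.48 Å in the path's first minimum. Beside these we can write C1-C2 at 1.36 Å in the transition state and C2-C4 at 1.46 Å in the transition state. The third column on our board holds C1-C2 at 1.49 Å at the path's end, C2-C4 at 1.39 Å at the end of the path and C1-C6 at 1.55 Å at the path's end.

One length remains for us to read. The computed structure has a C1-C6 distance of 2.29 Å in the transition state. The forecast of 2.32 Å for C1-C6 is 0.03 Å longer than the calculated value. The potential imitates ωB97M-V with def2-TZVPD.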